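`Cl[C:4]1=[CH:2][CH:6]=[CH:9]C1.COC(=O)[C:5](F)=[CH2:8]`

Two bonds have to be made: C4-C8 forms and C9-C5 forms. None has to be broken outright. Of the double bonds as drawn, C4-C2 drops to a single bond, C6-C9 drops to a single bond, C8-C5 drops to a single bond, and C2-C6 rises to a double bond.

Which molecules bring these atoms? The diene `Cl[C:4]1=[CH:2][CH:6]=[CH:9]C1` carries chlorine on C4 and a hydrogen on C9. The alkene `COC(=O)[C:5](F)=[CH2:8]` carries fluorine and the methyl ester group on C5, while C8 is a methylene end. The product is the bicycle `COC(=O)[C@:5]1(F)[C@@H:9]2C[C@@:4](Cl)([CH:2]=[CH:6]2)[CH2:8]1`.

What does the saddle point look like? In the optimised structure the reacting atoms form a ring of six atoms, the diene is s-cis, and the approach is exo. The geometry was found at B3LYP-D3(BJ)/def2-SVP in the gas phase. The saddle point and the minima on both sides all come from that optimisation, and each other level is a single point on them.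

How high is the barrier? A convention is needed before any energy is named: barriers are counted from the separated molecules; unless something else is named they are given in electronic energy, in the gas phase, at B3LYP-D3(BJ)/def2-SVP. The calculation then gives a barrier in electronic energy above the separated molecules at B3LYP-D3(BJ)/def2-SVP in the gas phase that comes to 7.7 kcal/mol.

What do the other levels give for the same step? In turn, the single points yield a barrier in electronic energy above the separated molecules at B3LYP/6-31G(d)//B3LYP-D3(BJ)/def2-SVP in the gas phase that comes to 17.9 kcal/mol. Next comes a barrier in electronic energy above the separated molecules at B3LYP-D3(BJ)/6-31G(d)//B3LYP-D3(BJ)/def2-SVP in the gas phase that comes to 7.7 kcal/mol. The third single point returns a barrier in electronic energy above the separated molecules at M06-2X/6-31G(d)//B3LYP-D3(BJ)/def2-SVP in the gas phase that comes to 9.9 kcal/mol. The fourth returns a barrier in electronic energy above the separated molecules at ωB97X-D/def2-SVP//B3LYP-D3(BJ)/def2-SVP in the gas phase that comes to 12.2 kcal/mol.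

What of the energy of the reaction? For the geometry's own level the computed value is a reaction energy of -29.9 kcal/mol in electronic energy between the separate, relaxed molecules of the two sides at B3LYP-D3(BJ)/def2-SVP in the gas phase. The single points supply a reaction energy of -21.6 kcal/mol in electronic energy between the separate, relaxed molecules of the two sides at B3LYP/6-31G(d)//B3LYP-D3(BJ)/def2-SVP in the gas phase. Then there is a reaction energy of -30.7 kcal/mol in electronic energy between the separate, relaxed molecules of the two sides at B3LYP-D3(BJ)/6-31G(d)//B3LYP-D3(BJ)/def2-SVP in the gas phase. Two remain, namely a reaction energy of -36.3 kcal/mol in electronic energy between the separate, relaxed molecules of the two sides at M06-2X/6-31G(d)//B3LYP-D3(BJ)/def2-SVP in the gas phase and a reaction energy of -36.2 kcal/mol in electronic energy between the separate, relaxed molecules of the two sides at ωB97X-D/def2-SVP//B3LYP-D3(BJ)/def2-SVP in the gas phase.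

How does each barrier stand against that of the geometry's own level? Going from B3LYP-D3(BJ)/def2-SVP to B3LYP/6-31G(d)//B3LYP-D3(BJ)/def2-SVP, in electronic energy in the gas phase, raises the barrier, counted from the separated molecules, by 10.2 kcal/mol. Going from B3LYP-D3(BJ)/def2-SVP to B3LYP-D3(BJ)/6-31G(d)//B3LYP-D3(BJ)/def2-SVP, in electronic energy in the gas phase, moves the barrier, counted from the separated molecules, by 0.0 kcal/mol, which counts as about the same. Going from B3LYP-D3(BJ)/def2-SVP to M06-2X/6-31G(d)//B3LYP-D3(BJ)/def2-SVP, in electronic energy in the gas phase, raises the barrier, counted from the separated molecules, by 2.2 kcal/mol. Going from B3LYP-D3(BJ)/def2-SVP to ωB97X-D/def2-SVP//B3LYP-D3(BJ)/def2-SVP, in electronic energy in the gas phase, raises the barrier, counted from the separated molecules, by 4.5 kcal/mol.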